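`CC(=O)N(C)[C:3]1=[CH:5][CH2:4][C:7](=[O:9])[CH2:8]1`

What becomes of the bonds C4-C7 and C8-C7 in the step `CC(=O)N(C)[C:3]1=[CH:5][CH2:4][C:7](=[O:9])[CH2:8]1>>CC(=O)N(C)[C:3]([CH:5]=[CH2:4])=[CH2:8].[C-:7]#[O+:9]`?

The step drawn here, read from left to right, is a cheletropic loss of carbon monoxide from a cyclic ketone to a diene.

C4-C7 and C8-C7 are the two bonds that break, and both end at C7, the carbonyl carbon of the ketone. The reactant is a five-membered ring, running C3, C5, C4, C7, C8, with a drawn double bond between C5 and C3. C7 holds O9 by a double bond. C4 and C8 are methylene carbons, C4 bonded to C5 and C8 bonded to C3. C5 carries one hydrogen. C3 carries a nitrogen that also bears a methyl group and an acetyl group. In the product, C4-C5 rises to a double bond, C5-C3 drops to a single bond, and C3-C8 rises to a double bond. The open diene runs C4, C5, C3, C8, with the nitrogen on C3. C7 and O9 leave as carbon monoxide, in which C7-O9 rises to a triple bond, with a formal negative charge on C7 and a formal positive charge on O9.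

Barriers are told in electronic energy, at B3LYP-D3(BJ)/def2-SVP; each barrier stands above the reactant at its lowest located minimum; a solvent model enters by single points alone, on the geometries optimised in the gas phase. From a conductor-like polarizable continuum model of acetonitrile to the SMD (solvation model based on density) continuum model of acetonitrile this step's barrier goes from 55.3 kcal/mol to 57.4 kcal/mol; the shift with the change of model is +2.1 kcal/mol. Taking the 453 counted steps of the class together, this change of model moves the barrier by +1.3 kcal/mol in the median; +1.0 kcal/mol to +2.1 kcal/mol covers eight of ten steps; this step, itself counted, lies at the upper edge of that span. Where a further step of this class comes in, add 1.3 kcal/mol to its barrier in the conductor-like model of acetonitrile to estimate the one in the SMD model of acetonitrile; that estimate has a margin of 0.8 kcal/mol, the span's greatest distance from the median; what the margin covers is the shift's spread among the counted steps, not a model's error; with 0.8 kcal/mol of margin on 1.3 kcal/mol, eight cases of ten share the sign of the shift, while its size runs from +1.0 kcal/mol to +2.1 kcal/mol. This step's barrier by the rule is 55.3 kcal/mol plus 1.3 kcal/mol, which is 56.6 kcal/mol; computed in the SMD model of acetonitrile, the barrier is 57.4 kcal/mol, and that leaves 0.8 kcal/mol, inside the margin; had nothing been added, 2.1 kcal/mol would lie between the two.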